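The forecaster in this case had the structures, the bonds that change, the level, the medium and the question. It had no energy, no distance, no bond order and no charge from the calculation. The step it faced is `CC(=O)O[C:4]1=[CH:6][C@H:7]([B:8](C)C)[CH:2]=[CH:1]1>>CC(=O)O[C:4]1=[CH:1][C@@H:2]([B:8](C)C)[CH:7]=[CH:6]1`. The step drawn here, read from left to right, is a [1,5]-sigmatropic shift of a boryl group around a cyclopentadiene ring. The two sides of this step are mirror images of one molecule, which a drawing without stereo marks does not show: the step is degenerate.

The five-membered ring holds C4, C6, C7, C2 and C1. C4 bears the ester group through its oxygen in both structures as drawn. In the reactant, C7 is the saturated ring carbon, and it bears boron with its two methyl groups. Across the arrow, B8-C7 breaks and B8-C2 forms. C4-C6 and C2-C1 drop to single bonds, while C7-C6 and C1-C4 rise to double bonds.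

From these structures the forecaster reasoned that the empty orbital on boron would accept electron density from the diene as the old bond stretched, and that it would give that density back as the new one formed. The forecaster pictured a bridged transition state with boron above the ring edge between C7 and C2. Boron should then sit roughly equidistant from the two carbons. Both distances should be stretched well beyond a normal single bond, yet they should remain well short of a broken one. The forecaster argued that a low barrier should come from that empty orbital, with no Lewis base to fill it. The ester group on C4 was thought to stay out of the migration and to affect the two sides almost equally. The forecaster concluded that the two ends should lie close in energy, and that the transition state should be central.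

The calculation takes up these questions in turn, and the geometry comes first. Boron in the reactant is bound to C7, with a B8-C7 distance of 1.61 Å at the reactant end of the path. At the other end of the path stands a B8-C2 distance of 1.62 Å at the product end of the path. The saddle point between them carries a single imaginary frequency of 319i cm-1. Its optimised structure has a B8-C2 distance of 1.80 Å at the transition state. The forecast of 1.95 Å for B8-C2 was 0.15 Å too long, which counts as a hit. At C7, the old point of attachment, the same structure has a B8-C7 distance of 1.79 Å. The forecast of 1.90 Å for B8-C7 was 0.11 Å too long, which counts as a hit.

The electronic description of that structure needs a convention. Bond orders are Wiberg bond orders in the IAO basis and charges are IAO charges, at B3LYP-D3(BJ)/def2-SVP. The two bonds to boron stand at a bond order of 0.51 for B8-C2 at the transition state and a bond order of 0.52 for B8-C7. Within the ring, the computed values include a bond order of 1.28 for C7-C6 and a bond order of 1.29 for C2-C1. The remaining two ring bonds on the list have a bond order of 1.40 for C1-C4 and a bond order of 1.40 for C4-C6. How far have the two bonds to boron come? B8-C2 has made 53% of its change in bond order, and B8-C7 has made 47% of its change in bond order. Averaged over the pair, the two forming and breaking bonds have made 50% of their change in bond order on average, and the calculation assigns a synchronicity of 0.93 at the transition state. As to the look of the transition state, the blind forecast that the transition state would be central holds: the transition state is central.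

The charges of the three atoms concerned can be read at two points of the path. The reactant has B8 with a charge of 0.35 e at the reactant end of the path, and the saddle point has B8 with a charge of 0.29 e at the transition state. For the carbon that boron leaves, the pair of values is C7 with a charge of -0.23 e at the reactant end of the path and C7 with a charge of -0.19 e at the transition state. For the carbon that boron reaches, the pair is C2 with a charge of -0.14 e at the reactant end of the path and C2 with a charge of -0.19 e at the transition state.

What remains is the height of the saddle point. The level is ωB97M-V/def2-TZVP//B3LYP-D3(BJ)/def2-SVP in the gas phase and the energies are given in free energy (low modes after Grimme, 1 M), unless something else is named; a barrier is counted from the minimum at the reactant end of the path. The two ends of the path are separated by a -0.2 kcal/mol reaction energy in free energy (low modes after Grimme, 1 M) between the minima at the two ends of the path at ωB97M-V/def2-TZVP//B3LYP-D3(BJ)/def2-SVP in the gas phase. For the climb itself, the calculation gives a barrier of 5.2 kcal/mol in free energy (low modes after Grimme, 1 M) above the minimum at the reactant end of the path at ωB97M-V/def2-TZVP//B3LYP-D3(BJ)/def2-SVP in the gas phase. The blind forecast of 11.0 kcal/mol for the barrier in free energy (low modes after Grimme, 1 M) above the minimum at the reactant end of the path at ωB97M-V/def2-TZVP//B3LYP-D3(BJ)/def2-SVP in the gas phase was 5.8 kcal/mol too high.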